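What would somebody make of `C=[C:6](C)[O:1]C` and `N=[C:7]=[O:8]` with only the drawings at hand? The forecaster thought at once of a four-centre exchange at a vinylic carbon and expected it to cost a great deal. The product is `[H]/N=[C:7](\[O:8][C:6](=C)C)[O:1]C`. Between the drawings, O1-C7 forms, C6-O8 forms and C6-O1 breaks, and the reacting atoms O1, C7, O8 and C6 make a ring of four atoms at the transition state.

What has to be known for a barrier? The forecaster reasoned that the ether oxygen should be a weak nucleophile, since its lone pair was thought to be shared with the double bond. It reasoned that the vinylic carbon-oxygen bond should be hard to give up and that front-side substitution at such a carbon would be awkward. The isocyanate would have to bend, and the forecaster expected that to cost some of its cumulated conjugation. Some help was expected from partial positive character on C6 and from a spread-out negative charge on the other partner. A high barrier was the guessed outcome.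

What has to be known for the geometry? The forecaster argued that attack on the central carbon C7 should be the easy part, so O1-C7 would be the more advanced of the two new bonds. The contact C6-O8 was expected to stand at a greater distance. The forecaster assumed energetics near thermoneutral and pictured one new bond as well made and the other as partly made, so it guessed a central transition state.

Bond orders (Wiberg, IAO basis) and IAO charges are ours, at B3LYP-D3(BJ)/def2-SVP on the geometries of the RGD1 data set. The saddle point and the energies are that set's own: electronic energies at B3LYP-D3/TZVP in the gas phase, each side as the set optimised it, each molecule on its own. The set assigned the saddle point to this reaction with a trained classifier, and it reports no path followed from it at a DFT level.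

How close is O1 to C7? The optimised saddle point has O1-C7 measuring 1.46 Å at the transition state, and the forecast of 1.62 Å for O1-C7 came out 0.16 Å too long. And the other new contact? There the geometry shows C6-O8 measuring 1.97 Å; the forecast of 1.95 Å for C6-O8 came out 0.02 Å too short, which counts as a hit. The breaking bond completes the ring, with C6-O1 measuring 1.82 Å.

Lengths alone say nothing of shares, so the bond orders are asked next. The analysis assigns a bond order of 0.79 for O1-C7 and a bond order of 0.36 for C6-O8. As shares of each bond's change: O1-C7 stands at 75% of its change in bond order, and C6-O8 stands at 38% of its change in bond order. For the breaking bond, C6-O1 stands at 57% of its change in bond order. Over the whole set, the three forming and breaking bonds have made 57% of their change in bond order on average. Where does that place the saddle point? The blind forecast that the transition state would be central holds: this is a central transition state.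

How do the two sides compare in energy? The data set has a 2.7 kcal/mol reaction energy. For the way back it has a 54.3 kcal/mol reverse barrier above the product. How high is the forward climb? The calculation finds a 57.0 kcal/mol barrier above the separate reactants, and the blind forecast of 58.0 kcal/mol for the barrier came out 1.0 kcal/mol too high, which counts as a hit.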